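The bonds at stake in `O=[c:1]1[o:5][c:4](-c2ccc(OC(F)(F)F)cc2)[n:9][s:6]1>>O=[C:1]=[O:5].FC(F)(F)Oc1ccc([C:4]#[N+:9][S-:6])cc1` are C4-O5 and S6-C1, both of which break, and no bond forms between atoms that start apart. The reactant is a five-membered ring. Going round it from the carbonyl carbon, the atoms run C1, O5, C4, N9 and S6, and the ring then closes back on C1. C1 carries the exocyclic oxygen. C4 carries the aryl group, a phenyl ring with a trifluoromethoxy group para to the point of attachment, and none of the atoms of that group bears a label.

Cutting C4-O5 and S6-C1 divides the ring into two fragments. One fragment holds C1, O5 and the exocyclic oxygen. This is carbon dioxide, in which C1 is bound to two oxygens and nothing else, and C1-O5 rises to a double bond. The other fragment holds C4, N9 and S6, with the aryl group still on C4. S6 stays attached to N9 and is now the terminal atom of a linear-drawn chain of three, and C4-N9 rises to a triple bond. As drawn, this second product has a positive formal charge on N9 and a negative formal charge on S6, and each of the two products is neutral overall. Every atom of the reactant reappears in the products, and no partner enters: one molecule goes in and two come out. The question for this step is how high the saddle point between the ring and the two fragments stands.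

Each number in a solvent rests on single points at the gas-phase geometries, in electronic energy at B3LYP-D3(BJ)/def2-SVP, and is set against the gas phase; the barrier is counted from the minimum at the reactant end of the path; up to 0.5 kcal/mol counts as about the same. In the calculation, the loss of carbon dioxide from the ring has a barrier of 34.4 kcal/mol in the gas phase. For acetonitrile, the conductor-like model lowers the barrier by 1.3 kcal/mol; SMD lowers it by 1.7 kcal/mol. For toluene, the conductor-like model lowers the barrier by 0.7 kcal/mol; SMD lowers it by 1.0 kcal/mol. Acetonitrile leaves the barrier 0.6 kcal/mol below where toluene leaves it, both in the conductor-like model. By charge is meant the IAO charge. The labelled atoms are the ring atoms as drawn, C1, O5, C4, N9 and S6: C4-O5 breaks, S6-C1 breaks, C4-N9 rises to a triple bond and C1-O5 rises to a double bond. Signs aside, the labelled atoms bear 0.20 e less charge at the transition state than at the reactant end of the path. In every 100 steps computed alike whose labelled atoms bear over 0.10 e less charge, signs aside, at the transition state, acetonitrile in the conductor-like model lowers the barrier in 31, raises it in 34 and leaves it about the same in 35: this step belongs to the 31 with the lower barrier; in SMD acetonitrile lowers this step's barrier. B3LYP-D3(BJ)/def2-SVP puts this step's gas-phase barrier too low: on the same geometries ωB97M-V/def2-TZVP gives 42.1 kcal/mol.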